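Start with the drawing, `O=C1CC[N+:9](=[CH2:2])[N-:5]1.C1CC1[CH:4]=[CH2:1]>>O=C1CC[N:9]2[CH2:2][C@H:4](C3CC3)[CH2:1][N:5]12`, and look at what sits on the reacting atoms. The dipole `[CH2:2]=[N+:9]1CCC(=O)[N-:5]1` has a methylene end, C2, on the ring nitrogen N9. Its other end is the ring nitrogen N5, which carries the formal negative charge and is bonded to the ring carbonyl carbon. The alkene `[CH2:1]=[CH:4]C1CC1` has a bare methylene end, C1, and a substituted end, C4, which bears a cyclopropyl ring. In the other member the alkene is `[CH2:1]=[CH:4]OC(C)=O`, and C4 bears an acetoxy group, joined through its oxygen. So what has been changed? One group, and it stands directly on an atom that gains a bond. Two bonds form, C2-C4 and N5-C1. C2-N9 drops to a single bond, and C4-C1 drops to a single bond.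

What would you expect from these structures alone? The forecaster expected positive character to develop at C4 as N5 begins to attach to C1. The forecaster reasoned that the acetoxy oxygen would give only muted donation, because its lone pair would already be shared with the acyl carbonyl. The ester group should also pull electron density away, and that should leave the alkene less nucleophilic at C1. The forecaster thought that the high-lying ring bonds of the cyclopropyl group would stabilise a partial cation at C4 strongly, and it thought that the alkene would stay rich in electrons at C1. The forecaster concluded that the cyclopropyl member would have the lower barrier, and it guessed a figure for the gap.

From here on, unless something else is named, an energy here is an electronic energy at ωB97M-V/def2-TZVP on geometries from B3LYP-D3(BJ)/def2-SVP in the gas phase and a barrier is counted from the separated molecules. On the order of the two barriers, the blind forecast that the cyclopropyl member would have the lower barrier does not hold: the barrier in electronic energy above the separated molecules at ωB97M-V/def2-TZVP//B3LYP-D3(BJ)/def2-SVP in the gas phase for the acetoxy member, 10.4 kcal/mol, is lower than that for the cyclopropyl member, 12.2 kcal/mol. The blind forecast of 1.5 kcal/mol for the gap by which the cyclopropyl member would lie below the other, both barriers taken in electronic energy above the separated molecules at ωB97M-V/def2-TZVP//B3LYP-D3(BJ)/def2-SVP in the gas phase, came out 3.3 kcal/mol too large.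

What does the swap of groups do to the barrier? In the calculation, the barrier in electronic energy above the separated molecules at ωB97M-V/def2-TZVP//B3LYP-D3(BJ)/def2-SVP in the gas phase of the acetoxy member lies 1.8 kcal/mol below that of the cyclopropyl member.

Now you can look at the transition states themselves. By bond order is meant the Wiberg bond order in the IAO basis, at B3LYP-D3(BJ)/def2-SVP. Where does each one sit on its path? The transition state is early in both members. Next take the two forming bonds, C2-C4 and N5-C1, one at a time and then as a pair: the two members are about the same in the mean share of their change in bond order that the two forming bonds have made, the share of its change in bond order that C2-C4 has made, the share of its change in bond order that N5-C1 has made and the synchronicity, all at the transition state.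

Where does the step end? The reaction energy in electronic energy between the separate, relaxed molecules of the two sides at ωB97M-V/def2-TZVP//B3LYP-D3(BJ)/def2-SVP in the gas phase for the acetoxy member, -45.6 kcal/mol, is lower than that for the cyclopropyl member, -44.5 kcal/mol.

One last look at the barriers, now on the method that supplied the geometries: the barrier in electronic energy above the separated molecules at B3LYP-D3(BJ)/def2-SVP in the gas phase for the cyclopropyl member, 7.7 kcal/mol, is higher than that for the acetoxy member, 5.7 kcal/mol.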